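`C[C:9](C)(C#N)[C:3](=[O:6])[N-:4][Br:5]`

Two anions stand side by side, and both have one reacting core: a carbon C9 bonded to the carbonyl carbon C3, with N4 on C3 and Br5 on N4. N4 bears the negative charge. In the cyano member, `C[C:9](C)(C#N)[C:3](=[O:6])[N-:4][Br:5]`, C9 carries two methyl groups and a cyano group. In the tert-butyl member, `CC(C)(C)[C:9](C)(C)[C:3](=O)[N-:4][Br:5]`, C9 carries two methyl groups again and a tert-butyl group. That one group on C9 is the whole of the change.

The step as drawn for the cyano member is `C[C:9](C)(C#N)[C:3](=[O:6])[N-:4][Br:5]>>C[C:9](C)(C#N)[N:4]=[C:3]=[O:6].[Br-:5]`. C9 moves from C3 to N4, and bromine goes off as bromide. C9-N4 forms, C9-C3 breaks and N4-Br5 breaks; C3-N4 rises to a double bond. The group that varies stands directly on C9, the atom at which one bond forms and another breaks. What does swapping it do to the barrier? And what does it do to the three bonds at the transition state?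

Start with the height of the barrier. Throughout, unless the sentence names something else, read every energy as electronic energy at ωB97M-V/def2-TZVP on geometries from B3LYP-D3(BJ)/ma-def2-SVP (with p functions on hydrogen) in a conductor-like polarizable continuum model of water and every barrier as measured from the reactant at its lowest located minimum; the geometries were optimised in that medium too. With the group on C9 as the one variable, going from the tert-butyl member to the cyano member raises the barrier in electronic energy above the reactant at its lowest located minimum at ωB97M-V/def2-TZVP//B3LYP-D3(BJ)/ma-def2-SVP (with p functions on hydrogen) in a conductor-like polarizable continuum model of water by 7.4 kcal/mol, from 18.7 kcal/mol to 26.1 kcal/mol. The method used for the geometries has its own pair of barriers, and there the barrier in electronic energy above the reactant at its lowest located minimum at B3LYP-D3(BJ)/ma-def2-SVP (with p functions on hydrogen) in a conductor-like polarizable continuum model of water for the tert-butyl member, 13.0 kcal/mol, is lower than that for the cyano member, 18.7 kcal/mol.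

That settles the height; now the transition states, one bond at a time. Here by bond order is meant the Wiberg bond order in the IAO basis, at B3LYP-D3(BJ)/ma-def2-SVP (with p functions on hydrogen). The group stands on C9. The bond to take up now is C9-C3, the one that breaks at that atom and ties C9 to the carbonyl carbon. How far has it come in each member? The share of its change in bond order that C9-C3 has made at the transition state of the tert-butyl member, 44%, is smaller than that at the transition state of the cyano member, 55%.

The new bond at C9 is C9-N4, and it can be held against the bond that breaks at that atom. Which of the two has gone further in each member? At the transition state of the tert-butyl member, C9-C3 is further along than C9-N4, and at the transition state of the cyano member, C9-C3 is further along than C9-N4.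

N4 is the other end of that new bond, and it also holds Br5. How does N4-Br5 stand against C9-N4? At the transition state of the tert-butyl member, N4-Br5 is further along than C9-N4, and at the transition state of the cyano member, C9-N4 is less advanced than N4-Br5.

The remaining measures of the saddle point come next. The two members are about the same in the mean share of their change in bond order that the three forming and breaking bonds have made, the share of its change in bond order that C9-N4 has made, the share of its change in bond order that N4-Br5 has made and the synchronicity, all at the transition state. As for its place on the path, the transition state is central in both members.

Where does each step end? The cyano member gives `CC(C)(C#N)N=C=O` and the tert-butyl member gives `CC(C)(C)C(C)(C)N=C=O`, each with bromide, `[Br-]`. The reaction energy in electronic energy between the separate, relaxed molecules of the two sides at ωB97M-V/def2-TZVP//B3LYP-D3(BJ)/ma-def2-SVP (with p functions on hydrogen) in a conductor-like polarizable continuum model of water for the cyano member, -33.8 kcal/mol, is higher than that for the tert-butyl member, -44.4 kcal/mol.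

One question remains for this pair. Does the barrier go along with the share of its change that C9-C3 has made at the transition state?

In this pair the lower barrier in electronic energy above the reactant at its lowest located minimum at ωB97M-V/def2-TZVP//B3LYP-D3(BJ)/ma-def2-SVP (with p functions on hydrogen) in a conductor-like polarizable continuum model of water goes with the smaller share of its change in bond order that C9-C3 has made at the transition state.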